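The forecaster pictured in `C[C@@H](N)CC/[C:2](C)=[O+:8]\[O-:5]>>CC(N)CC[C:2]1(C)[O:5][O:8]1` the terminal oxygen O5 swinging in to bond to C2. That picture starts from what the drawing fixes. C2 carries a double bond to O8, which bears the formal positive charge, and O5 bears the formal negative charge. C2 also carries a methyl group and an alkyl chain, and the amine on that chain stands several bonds away. In the product C2-O5 closes as a new bond and C2-O8 drops to a single bond. The product as drawn holds a three-membered ring.

The forecaster reasoned that the bond angle at O8 would hold O5 close to C2 in the reactant. The forecaster pictured the closure as a compression of the C2-O8-O5 angle to the acute angle of the ring. The forecaster argued that the two alkyl groups on C2 would stabilise the delocalized reactant. They should also make that carbon less eager to pyramidalize. Both effects were expected to push the barrier up relative to an unsubstituted carbonyl oxide. The forecaster expected only a slight upward nudge of the barrier from the remote amine. The forecaster inferred that the lost conjugation and the new ring would keep the closure from being strongly downhill. The forecaster concluded that the transition state would therefore sit near the middle of the path. A central transition state should place the C2-O5 distance between the close contact in the reactant and the length of the bond in the product.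

The discussion now passes from the structures to the calculation. Unless something else is named, an energy here is an electronic energy at ωB97M-V/def2-TZVP on geometries from B3LYP-D3(BJ)/def2-SVP in the gas phase, and a barrier is counted from the minimum at the reactant end of the path. The saddle point that links the two ends has a single imaginary frequency of 445i cm-1, and along the path the bonds change in one stage. For the climb to that saddle point, on the geometries optimised at B3LYP-D3(BJ)/def2-SVP, the saddle point's and those of the minima on both sides, the barrier in electronic energy above the minimum at the reactant end of the path in the gas phase comes to 22.9 kcal/mol at B3LYP-D3(BJ)/def2-SVP, 22.7 kcal/mol at M06-2X/def2-TZVP and 20.1 kcal/mol at ωB97M-V/def2-TZVP. The blind forecast of 21.0 kcal/mol for the barrier in electronic energy above the minimum at the reactant end of the path at ωB97M-V/def2-TZVP//B3LYP-D3(BJ)/def2-SVP in the gas phase came out 0.9 kcal/mol too high, which counts as a hit. The closure as a whole has a reaction energy in electronic energy between the minima at the two ends of the path at ωB97M-V/def2-TZVP//B3LYP-D3(BJ)/def2-SVP in the gas phase that comes to -22.8 kcal/mol. At this level, the closure is further downhill than the forecaster expected.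

The geometry of the new bond comes next. The optimised structures set C2-O5 at 1.40 Å at the product end of the path beside C2-O5 at 2.01 Å at the transition state. The forecast of 1.95 Å for C2-O5 came out 0.06 Å too short, which counts as a hit.

The electronic description of the saddle point needs its own convention: the bond orders are of Wiberg's kind, in the IAO basis and the charges are IAO charges, at B3LYP-D3(BJ)/def2-SVP. On the carbon, the calculation pairs a charge of 0.31 e on C2 at the reactant end of the path with a charge of 0.44 e on C2 at the transition state. On the terminal oxygen, it pairs a charge of -0.47 e on O5 at the reactant end of the path with a charge of -0.44 e on O5 at the transition state. The two bonds of the step stand at a bond order of 0.36 for C2-O5 and a bond order of 1.33 for C2-O8. As for the extent of change along the path, C2-O5 has made 11% of its change in bond order. The blind forecast that the transition state would be central does not hold: this is an early transition state.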